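Which bonds have to be made and which have to change in the step `COC(=O)C[N-:1]/[N+:6](C)=[N:5]/C.C[CH:9]=[CH2:2]>>COC(=O)C[N:1]1[N:6](C)[N:5](C)[CH2:2][C@@H:9]1C`, and what barrier does it have?

As drawn, from left to right, this step is a 1,3-dipolar cycloaddition of an azimine to an alkene.

N5-C2 and N1-C9 have to be made, and these are the two bonds that form. N5-N6 drops to a single bond, and C2-C9 drops to a single bond. N6-N1 is drawn single on both sides of the arrow.

The azimine `COC(=O)C[N-:1]/[N+:6](C)=[N:5]/C` is an open chain of three nitrogen atoms, N1, N6 and N5. N1, at one end, carries a formal negative charge and a methylene group that leads on to a methyl ester. N6, in the middle, carries a formal positive charge and a methyl group. N5, at the other end, carries a methyl group and is drawn double to N6. The alkene `C[CH:9]=[CH2:2]` is propene: C9 bears a methyl group and one hydrogen, and C2 is the methylene end with two hydrogens.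

The drawn reaction pairs the ends in one way: N5, the end with the methyl group, bonds to the methylene end C2, and N1, the end with the ester side chain, bonds to the methyl-bearing C9. At the saddle point the reacting atoms form a ring of five atoms, and this transition state is exo.

The product `COC(=O)C[N:1]1[N:6](C)[N:5](C)[CH2:2][C@@H:9]1C` holds a new ring through N1, N6, N5, C2 and C9, and it carries no formal charges. N1 and N5 each now bear three single bonds, and C9 now bears N1, C2, a methyl group and one hydrogen, as a stereocentre drawn in one configuration.

Gas phase, electronic energies, barriers from the separated molecules; the geometries come from B3LYP-D3(BJ)/def2-SVP. Between M06-2X/def2-TZVP and ωB97M-V/def2-TZVP this step's barrier moves by +0.3 kcal/mol: from 25.1 kcal/mol to 25.4 kcal/mol. In its class, 162 steps computed alike, the same change comes to -0.6 kcal/mol in the median and to between -1.4 kcal/mol and +0.2 kcal/mol in eight of ten: this step lies over the upper end of that span. The barrier at M06-2X/def2-TZVP with the class's median added came within 0.8 kcal/mol of the barrier at ωB97M-V/def2-TZVP in eight of ten or more of these steps: allow for as much on a next step of the class. This step's own sum, 24.5 kcal/mol, misses its barrier at ωB97M-V/def2-TZVP by 0.9 kcal/mol: more than the allowance; taken as it is, the barrier at M06-2X/def2-TZVP misses that at ωB97M-V/def2-TZVP by 0.3 kcal/mol; this step is itself among the 162 steps counted.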